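`C/[C:1](N)=[N:7]\[C:5](C)=[CH:3]\C`

Which bonds have to be made and broken among C1, C3, C5 and N7 in `C/[C:1](N)=[N:7]\[C:5](C)=[CH:3]\C>>C[C:1]1(N)[N:7]=[C:5](C)[CH:3]1C`?

A carbon-carbon bond forms, a carbon-nitrogen single bond becomes a double bond, a carbon-carbon double bond becomes a single bond and a carbon-nitrogen double bond becomes a single bond: this pattern the step shares with the other members of its class, steps that start from one molecule, all from a public data set, all recomputed alike. Membership goes by the changing bonds and by which of them share an atom, not by what else the molecule bears; the largest member has 10 non-hydrogen atoms.

What is the reactant? It is one open chain with no ring in it, and the four reacting atoms lie in a row: C1, N7, C5, C3. C1 is double-bonded to N7, N7 is single-bonded to C5, and C5 is double-bonded to C3.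

What sits at the reacting atoms? C1 carries a methyl group and an amino group. N7 carries no hydrogen and is bonded to these two carbons alone. C5 carries a methyl group. C3 carries a methyl group and one hydrogen.

What happens to the bonds of the row? C1-C3 forms and joins the two ends of the row. C5-C3 drops to a single bond, C5-N7 rises to a double bond, and C1-N7 drops to a single bond.

What is new in the product? It is an isomer of the reactant, `C[C:5]1=[N:7][C:1](C)(N)[CH:3]1C`, and it holds a four-membered ring. C1 now bears four single bonds, to N7, C3, its methyl group and its amino group. C3 now bears C1 as a new neighbour beside C5, its methyl group and its hydrogen.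

Gas phase, electronic energies, barriers from the minimum at the reactant end of the path; the geometries come from B3LYP-D3(BJ)/def2-SVP.

From M06-2X/def2-TZVP to ωB97M-V/def2-TZVP this step's barrier goes from 37.7 kcal/mol to 35.8 kcal/mol: by -1.9 kcal/mol. The class's own record, 289 steps computed alike: a median move of -2.1 kcal/mol, eight of ten from -2.8 kcal/mol to -1.5 kcal/mol: this step lies inside that span. For a next step of this class computed alike, add the class's median to its barrier at M06-2X/def2-TZVP and allow 0.7 kcal/mol either way for the barrier at ωB97M-V/def2-TZVP: eight of ten or more of the counted steps lay inside. Taken as it is, this step's barrier at M06-2X/def2-TZVP misses the one at ωB97M-V/def2-TZVP by 1.9 kcal/mol; adding the median gives 35.6 kcal/mol and leaves 0.2 kcal/mol: within the allowance. This step belongs to the 289 steps counted.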